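Both paths start from one ring of five carbons, `CC(C)O[C:6]1=[CH:3][CH:4]=[CH:2][C@H:8]1[SiH3:9]`. C8 holds the silyl group and a hydrogen. C6 holds the isopropoxy group through its oxygen, and C3, C4 and C2 hold one hydrogen each. Two double bonds stand in the ring, C6-C3 and C4-C2, and the ring neighbours of C8 are C6 and C2. Both paths break Si9-C8, and in both the silyl group stays on the ring, on a carbon next to C8. The hydrogen on C8 stays where it is. The drawing of path 1 carries the opposite mark at C8, with the same atoms and the same bonds. The two drawn reactants are mirror images, and either enantiomer can take either path.

Which neighbour takes the silyl group? That is the fork. Path 2 is drawn as `CC(C)O[C:6]1=[CH:3][CH:4]=[CH:2][C@H:8]1[SiH3:9]>>CC(C)O[C@:6]1([SiH3:9])[CH:3]=[CH:4][CH:2]=[CH:8]1`. Here Si9-C6 forms and Si9-C8 breaks. C6 ends with oxygen and silicon on it, in `CC(C)O[C:6]1([SiH3:9])[CH:3]=[CH:4][CH:2]=[CH:8]1`. C8-C2 rises to a double bond, C3-C4 rises to a double bond, and C6-C3 and C4-C2 each drop to a single bond.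

Path 1 is drawn as `CC(C)O[C:6]1=[CH:3][CH:4]=[CH:2][C@@H:8]1[SiH3:9]>>CC(C)O[C:6]1=[CH:8][C@@H:2]([SiH3:9])[CH:4]=[CH:3]1`. Here Si9-C2 forms and Si9-C8 breaks. C2 ends with silicon and a hydrogen on it, in `CC(C)O[C:6]1=[CH:8][C@@H:2]([SiH3:9])[CH:4]=[CH:3]1`. C8-C6 rises to a double bond, C4-C3 rises to a double bond, and C2-C4 and C3-C6 each drop to a single bond.

Three things are open. How far does Si9 stand from its two carbons at each transition state? How high is each barrier? And in what do the two transition states differ?

How far does Si9 stand from C8 and from C6 at the saddle point of the path that ends on C6? Si9-C8 at the transition state of path 2, 2.23 Å, is longer than Si9-C6, 2.13 Å. And from C8 and C2 on the other path? Si9-C2 at the transition state of path 1, 2.12 Å, and Si9-C8, 2.14 Å, are about the same. As for the place of the saddle point along each path, the transition state is central in both paths.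

Now the height of each barrier. What follows is electronic energy at ωB97M-V/def2-TZVP on geometries from B3LYP-D3(BJ)/def2-SVP in the gas phase, with each barrier counted from the reactant at its lowest located minimum, wherever nothing else is named. Set side by side, going from path 2 to path 1 lowers the barrier in electronic energy above the reactant at its lowest located minimum at ωB97M-V/def2-TZVP//B3LYP-D3(BJ)/def2-SVP in the gas phase by 3.9 kcal/mol, from 19.2 kcal/mol to 15.3 kcal/mol. Path 1 is favoured over path 2, of the paths computed. Beside these two barriers stands a second pair: the barrier in electronic energy above the reactant at its lowest located minimum at B3LYP-D3(BJ)/def2-SVP in the gas phase on path 1, 16.9 kcal/mol, is lower than that on path 2, 20.9 kcal/mol.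

What about the two products? The reaction energy in electronic energy between the reactant and the product, each at its lowest located minimum at ωB97M-V/def2-TZVP//B3LYP-D3(BJ)/def2-SVP in the gas phase on path 1, 0.0 kcal/mol, is lower than that on path 2, 11.0 kcal/mol.

In what do the two saddle points differ? They share the silicon and C8, and they part at the carbon that takes up the silyl group: C6 with its oxygen, or C2 with its hydrogen. Start with the bond that breaks on both paths. Si9-C8 at the transition state of path 2, 2.23 Å, is longer than that bond at the transition state of path 1, 2.14 Å.

Now the charges. By bond order is meant the Wiberg bond order in the IAO basis, by charge the IAO charge, at B3LYP-D3(BJ)/def2-SVP. On the migrating silicon, the charge on Si9 at the transition state of path 2, 0.67 e, and that at the transition state of path 1, 0.69 e, are about the same. The carbon that takes up Si9 carries a charge of 0.10 e on C6 at the transition state of path 2, and its counterpart carries a charge of -0.27 e on C2 at the transition state of path 1. On the carbon that Si9 leaves, the charge on C8 at the transition state of path 1, -0.29 e, is more negative than that at the transition state of path 2, -0.24 e.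

Does the charge on C8 at the transition state go along with the barrier here?

In this pair the lower barrier in electronic energy above the reactant at its lowest located minimum at ωB97M-V/def2-TZVP//B3LYP-D3(BJ)/def2-SVP in the gas phase goes with the more negative charge on C8 at the transition state.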